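`CC[N:4]=[C:5]=[N:2]CC.C[C:8](=[O:9])[OH:6]`

Ethyl groups sit on both nitrogens of the carbodiimide `CC[N:4]=[C:5]=[N:2]CC`, N4 and N2, with C5 between them; a methyl group sits on C8 of the acid `C[C:8](=[O:9])[OH:6]`, and C8 also carries the carbonyl oxygen O9 and the hydroxyl oxygen O6, which bears H6. The whole step as drawn: `CC[N:4]=[C:5]=[N:2]CC.C[C:8](=[O:9])[OH:6]>>CC[NH:4]/[C:5](=[N:2]/CC)[O:9][C:8](C)=[O:6]`. As drawn, from left to right, this step is an addition of a carboxylic acid to a carbodiimide over a ring of six, giving the O-acylisourea. The product side is one molecule, the O-acylisourea `CC[NH:4]/[C:5](=[N:2]/CC)[O:9][C:8](C)=[O:6]`, holding every atom of both reactants. Two bonds are new, N4-H6 and C5-O9, and O6-H6 is gone: H6 passes from O6 to N4. N4-C5 drops to a single bond. In the acid part, O9-C8 drops to a single bond and C8-O6 rises to a double bond. O6 is the carbonyl oxygen of the product, and O9 is the oxygen linking C8 to C5. On the product side N4 carries its ethyl group, the former H6 and C5, while N2 carries no hydrogen. C5 is bonded to three atoms, N4, N2 and O9, and bears no hydrogen. The comparison is of electronic energies in the gas phase; a reaction energy is the difference between the separate, relaxed molecules of the two sides; one set of geometries, optimised at B3LYP-D3(BJ)/def2-SVP, serves both levels. At B3LYP-D3(BJ)/def2-SVP this step's reaction energy is -21.1 kcal/mol; at B3LYP-D3(BJ)/def2-TZVP it is -13.9 kcal/mol; the shift is +7.2 kcal/mol. Over 49 counted steps of this class, shifts run from +6.1 kcal/mol to +7.3 kcal/mol in eight cases of ten, with a median of +6.5 kcal/mol; this step, one of those counted, lies inside that span. On a further step of the class, add 6.5 kcal/mol to its reaction energy at B3LYP-D3(BJ)/def2-SVP to estimate the one at B3LYP-D3(BJ)/def2-TZVP, with a margin of 0.8 kcal/mol, as far as that span reaches from the median; that margin is on the change of level alone. On this step: -21.1 kcal/mol plus 6.5 kcal/mol gives -14.6 kcal/mol; the value computed at B3LYP-D3(BJ)/def2-TZVP is -13.9 kcal/mol, a gap of 0.7 kcal/mol, inside the margin.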